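How far have the two new bonds come at the transition state of this step, and how high is the barrier to reach that point?

The reaction as drawn is `COC(=O)[C:2](C)=[N+:7]=[N-:6].CN(C)C(=O)[C:8]#[N:4]>>COC(=O)[C@:2]1(C)[N:7]=[N:6][N:4]=[C:8]1C(=O)N(C)C`. The step drawn here, read from left to right, is a 1,3-dipolar cycloaddition of a diazo compound to a cyano group. Here partner A is `COC(=O)[C:2](C)=[N+:7]=[N-:6]`, which bears C2, N6 and N7, and partner B is `CN(C)C(=O)[C:8]#[N:4]`, which bears N4 and C8.

Two bonds form, C2-C8 and N6-N4, and a ring of five atoms closes, made up of C2, N7, N6, N4 and C8. C2 carries a methyl group and the ester group, and C8 carries the dimethylamide group. Both ring carbons therefore bear substituents. C2-N7 is drawn double in partner A and single in the product. C8-N4 is drawn triple in partner B and double in the product.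

How long are the new bonds at the transition state, and how far has each come? The optimised saddle point has C2-C8 at 1.96 Å and N6-N4 at 2.21 Å at the transition state. The ring closes with a C2-C8 distance of 1.50 Å at the product end of the path and an N6-N4 distance of 1.46 Å. The charges are IAO charges and the bond orders are of Wiberg's kind, in the IAO basis, at B3LYP-D3(BJ)/def2-SVP. In the calculation, C2-C8 stands at 46% of its change in bond order at the transition state, and N6-N4 stands at 31% of its change in bond order. The bond order of C2-C8 at the transition state, 0.45, is larger than that of N6-N4, 0.32. Two of the drawn multiple bonds on the reacting atoms show a bond order of 1.12 for C2-N7 at the transition state and a bond order of 2.42 for C8-N4.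

Where between the two ends does this structure lie? On average the two forming bonds stand at 39% of their change in bond order, and the transition state is early. Along the path the bonds change in one stage.

Which partner gives up electrons on the way there? In the computed structure, partner A has given up 0.19 e of charge at the transition state, and partner B has taken up 0.19 e of charge at the transition state.

For the energies, the level is ωB97M-V/def2-TZVP//B3LYP-D3(BJ)/def2-SVP in the gas phase, the energies are given in free energy (harmonic, 1 atm) and a barrier is counted from the complex of the two partners, unless something else is named. What does it cost to bend each partner into shape? The electronic distortion energy of partner B at B3LYP-D3(BJ)/def2-SVP in the gas phase, 12.8 kcal/mol, is smaller than that of partner A, 26.5 kcal/mol. Counted from the separated molecules, the 26.5 kcal/mol of electronic energy to distort partner A, the 12.8 kcal/mol of electronic energy to distort partner B and the electronic interaction energy of -25.1 kcal/mol between them add up to the barrier of 14.2 kcal/mol in electronic energy above the separated molecules at B3LYP-D3(BJ)/def2-SVP in the gas phase.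

How high is the barrier from the complex? The calculation gives a barrier that comes to 28.9 kcal/mol in free energy (harmonic, 1 atm) above the complex of the two partners at ωB97M-V/def2-TZVP//B3LYP-D3(BJ)/def2-SVP in the gas phase. Where does the step end? The computed path closes with a reaction energy of 2.9 kcal/mol in free energy (harmonic, 1 atm) between the minima at the two ends of the path at ωB97M-V/def2-TZVP//B3LYP-D3(BJ)/def2-SVP in the gas phase.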